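In the structures as drawn, the diazo compound `[CH2:1]=[N+:3]=[N-:4]` carries hydrogen on C1, and `CC(=O)C=[N+]=[N-]` carries an acetyl group on that same carbon. Their common partner, the alkyne `[CH:5]#[C:9]COC`, has hydrogen on C5 and a methoxymethyl group on C9. The reaction of the hydrogen member is drawn as `[CH2:1]=[N+:3]=[N-:4].COC[C:9]#[CH:5]>>COC[C:9]1=[CH:5][CH2:1][N:3]=[N:4]1`. Two bonds form, C1-C5 and N4-C9, and they close a five-membered ring of C1, N3, N4, C9 and C5. As drawn, C1-N3 drops to a single bond, and C5-C9 drops from a triple to a double bond. The one change in the pair therefore stands directly on a reacting atom, C1, which receives a new bond.

From the structures alone, the forecaster reasoned that the acetyl group would spread out the negative charge of the diazo carbon. It expected this to lower the filled frontier orbital of the diazo compound and to weaken its interaction with the alkyne. Conjugation should also stiffen the diazo unit, and bending it into the geometry of the transition state should take additional energy. The forecaster argued that stabilization of the acetyl reactant by conjugation would add to a barrier counted from separated molecules. The forecaster expected the hydrogen member to have the lower barrier and guessed a definite size for the gap.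

Unless something else is named, barriers are counted from the separated molecules and given in electronic energy, in the gas phase, at ωB97M-V/def2-TZVP//B3LYP-D3(BJ)/def2-SVP. The blind forecast that the hydrogen member would have the lower barrier holds: the barrier in electronic energy above the separated molecules at ωB97M-V/def2-TZVP//B3LYP-D3(BJ)/def2-SVP in the gas phase for the acetyl member, 16.6 kcal/mol, is higher than that for the hydrogen member, 14.7 kcal/mol. Now the size of the gap: the blind forecast of 3.0 kcal/mol for the gap by which the hydrogen member would lie below the other, both barriers taken in electronic energy above the separated molecules at ωB97M-V/def2-TZVP//B3LYP-D3(BJ)/def2-SVP in the gas phase, came out 1.1 kcal/mol too large, which counts as a hit. Set member against member, the barrier in electronic energy above the separated molecules at ωB97M-V/def2-TZVP//B3LYP-D3(BJ)/def2-SVP in the gas phase of the acetyl member lies 1.9 kcal/mol above that of the hydrogen member.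

Each transition state can now be examined in turn. Charges are IAO charges and bond orders are Wiberg bond orders in the IAO basis, at B3LYP-D3(BJ)/def2-SVP. In the acetyl member the group adopts an s-trans arrangement at the transition state, its carbonyl oxygen lying on the side of its bond to C1 away from the double bond C1-N3. At C1, the atom that carries the change, the charge on C1 at the transition state of the hydrogen member, -0.29 e, is more negative than that at the transition state of the acetyl member, -0.16 e. The terminal nitrogen of the diazo unit shows -0.10 e on N4 at the transition state of the hydrogen member, beside -0.08 e on N4 at the transition state of the acetyl member. Turning to the forming bonds and the alkyne carbons, the two members are about the same in the share of its change in bond order that C1-C5 has made, the share of its change in bond order that N4-C9 has made, the charge on C5 and the charge on C9, all at the transition state. On position along the path, the transition state is early in both members.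

The step ends in the five-membered ring, and for that end point the reaction energy in electronic energy between the separate, relaxed molecules of the two sides at ωB97M-V/def2-TZVP//B3LYP-D3(BJ)/def2-SVP in the gas phase for the acetyl member, -50.2 kcal/mol, is higher than that for the hydrogen member, -58.9 kcal/mol. For comparison, the barrier in electronic energy above the separated molecules at B3LYP-D3(BJ)/def2-SVP in the gas phase for the hydrogen member, 11.3 kcal/mol, is lower than that for the acetyl member, 13.0 kcal/mol.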